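Groups on the reacting atoms, as drawn in `C[CH:4]=[CH2:6].CN1N[CH2:8][C:2]1=O>>CN1N[CH2:8][CH:4](C)[CH2:6][C:2]1=O`: C4 carries a methyl group and one hydrogen, C6 is a methylene end with two hydrogens, C8 is a ring methylene, and C2 is a ring carbon with a double bond to oxygen. A class means here the same pattern of bonds that form, break or change their order, between the same elements; its members are steps of two public data sets, computed anew.

One molecule is propene, `[CH2:6]=[CH:4]C`, with its double bond between C4 and C6. The other, `CN1N[CH2:8][C:2]1=O`, is a four-membered ring made of two nitrogens bonded to each other, C8 and C2. One nitrogen bears a methyl group and is bonded to C2. The other nitrogen bears a hydrogen and is bonded to C8. C2 and C8 are bonded to each other, which closes the ring. Neither molecule carries a formal charge as drawn.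

Now the changes. C8-C2 breaks, which opens the ring between the methylene and the carbonyl carbon. C4-C8 forms, joining the methyl-bearing alkene carbon to that methylene. C6-C2 forms, joining the alkene's methylene end to the carbonyl carbon. C4-C6 drops to a single bond. So two bonds form and one breaks, all in the same step. At the saddle point the reacting atoms form a ring of four atoms. The two methyl groups, the nitrogen-nitrogen bond and the carbonyl oxygen stay as drawn.

The product, `C[CH:4]1[CH2:8]NN(C)[C:2](=O)[CH2:6]1`, has a six-membered ring with the two alkene carbons set between C8 and C2. C4 is now a ring carbon bearing the methyl group and one hydrogen, and C6 is a ring methylene.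

Barriers from the separated molecules, in electronic energy, in the gas phase, on geometries optimised at B3LYP-D3(BJ)/def2-SVP. This step's barrier reads 71.7 kcal/mol at M06-2X/def2-TZVP and 72.0 kcal/mol at ωB97M-V/def2-TZVP, a move by +0.3 kcal/mol. In its class, 189 steps computed alike, the same change comes to +0.1 kcal/mol in the median and to between -1.0 kcal/mol and +1.5 kcal/mol in eight of ten: this step lies inside that span. A small median move, +0.1 kcal/mol: what counts on a next step of this class computed alike is the allowance, 1.4 kcal/mol around the barrier at M06-2X/def2-TZVP with the median added: it held in eight of ten or more of these steps. On this step itself 71.7 kcal/mol with the median added gives 71.8 kcal/mol, 0.2 kcal/mol from the 72.0 kcal/mol at ωB97M-V/def2-TZVP: within that allowance; taken as it is, the barrier at M06-2X/def2-TZVP misses that at ωB97M-V/def2-TZVP by 0.3 kcal/mol; this step is one of the 189 steps counted.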